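`CC(=O)OC[C:9]1=[C:8](C(F)(F)F)[C@H:2]2CC[C@@H:6]1[C:4]2=[O:5]>>CC(=O)OC[C:9]1=[CH:6]CC[CH:2]=[C:8]1C(F)(F)F.[C-:4]#[O+:5]`

`CC(=O)N(C)[C:9]1=[C:8](C(F)(F)F)[C@@H:2]2CC[C@H:6]1[C:4]2=[O:5]>>CC(=O)N(C)[C:9]1=[CH:6]CC[CH:2]=[C:8]1C(F)(F)F.[C-:4]#[O+:5]`

The pair shown is made of two reactions of a single class: from left to right as drawn, a cheletropic loss of carbon monoxide from a cyclic ketone to a diene each time.

Same in both reactions: one molecule on the left-hand side, two on the right-hand side. The left-hand side is a bicyclic ketone, a six-membered carbon ring spanned by a carbonyl bridge, with a ring double bond that carries a trifluoromethyl group. The right-hand side is a cyclohexadiene plus carbon monoxide. Labels now, for both members at once. On the left, C4 is the carbonyl carbon, double-bonded to O5 and bonded to the ring carbons C2 and C6. C8 and C9 make up the ring double bond, with C8 bonded to C2 and C9 bonded to C6, and the trifluoromethyl group stands on C8. Gone on the right are C2-C4 and C6-C4, so C4 and O5 stand as a separate molecule, and C4-O5 is a triple bond there. C8-C9 drops to a single bond. C2-C8 rises to a double bond, and so does C9-C6. The one change from member to member is the group on C9. The acetoxymethyl member has a methylene carbon on C9, and the ester oxygen is bonded to that methylene. The acetyl(methyl)amino member has the amide nitrogen directly on C9. On each side of each reaction, that group stands on C9, an atom of C8-C9 and C9-C6, and next to C6, an atom of the broken C6-C4.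

A reaction energy is, for both members, the difference between the separate, relaxed molecules of the two sides, left-hand side subtracted from right-hand side; structures are not part of the comparison: reactants and products are those optimised at B3LYP-D3(BJ)/def2-SVP for both levels; gas phase and electronic energy are common to the four reaction energies; which member has the lower, that is the more negative, reaction energy is said only for differences above 1.0 kcal/mol.

At B3LYP/def2-SVP the acetoxymethyl member shows a reaction energy of 7.2 kcal/mol, the acetyl(methyl)amino member one of 10.4 kcal/mol: a difference of 3.2 kcal/mol, and the acetoxymethyl member lies lower.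

Taken at B3LYP-D3(BJ)/def2-SVP, the reaction energy is 12.3 kcal/mol in the acetoxymethyl member's case and 14.6 kcal/mol in the acetyl(methyl)amino member's, so that the acetoxymethyl member lies 2.3 kcal/mol lower.

The acetyl(methyl)amino member's reaction energy less the acetoxymethyl member's equals the energy of an exchange on paper, in which the acetyl(methyl)amino member's reaction runs forwards and the acetoxymethyl member's backwards.

On going from B3LYP/def2-SVP to B3LYP-D3(BJ)/def2-SVP the reaction energy of the acetoxymethyl member shifts by +5.1 kcal/mol, the one of the acetyl(methyl)amino member by +4.2 kcal/mol; with its sign, the difference is +3.2 kcal/mol before and +2.3 kcal/mol after the change, 0.9 kcal/mol apart.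

In this class, where 320 pairs of 264 reactions are counted, signs aside, the median is 3.9 kcal/mol for a reaction energy's shift and 0.2 kcal/mol for a difference's change, and 0.4 kcal/mol bounds the change in eight pairs out of ten; a lower member is named at B3LYP/def2-SVP in 192 pairs; at B3LYP-D3(BJ)/def2-SVP that member stays lower in 178, gives way in none, and the call is too close in 14; this pair is part of that count.

On a further pair from this class, the difference at B3LYP/def2-SVP is kept as the estimate at B3LYP-D3(BJ)/def2-SVP, with 0.4 kcal/mol either way covering eight cases out of ten; the lower member stays the lower in 178 of 192 pairs that can be ranked; single reaction energies are shifted at least twice as much, 3.9 kcal/mol against 0.2 kcal/mol in the median; the counts compare one setting with the other and give no verdict on either level.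

Carried over unchanged, this pair's difference would be off by 0.9 kcal/mol, outside the 0.4 kcal/mol allowed; at B3LYP/def2-SVP as at B3LYP-D3(BJ)/def2-SVP, the lower reaction energy belongs to the acetoxymethyl member.

How often such an estimate holds was counted on some computed cases of the class; for further cases it may hold less often.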